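The pyrazole ring, the chlorophenyl group on its nitrogen, the phenyl group carrying the sulfonamide and the fused cyclopropane-pyrrolidine ring stay the same on both sides of the step. The molecule is `C1[C@@H]2[C@H]1[CH2:7][N:2]([CH2:4]2)[C:1](=[O:5])[c:6]1nn(c([cH:3]1)-c1ccc(cc1)S(=O)(N)=O)-c1ccc(cc1)Cl`. Its moving part is the axis C1-N2, which joins the carbonyl carbon C1, attached to pyrazole carbon C6, to the ring nitrogen N2. No bond forms or breaks: this is a turn around the carbon-nitrogen bond in a tertiary amide. Nitrogen N2 carries the methylene groups C4 and C7, and carbon C1 carries the oxygen O5. OrbMol v2 (a neural network potential) produced the geometries and energies.

The forecaster first took C4 and C7 for almost equivalent methylene groups, related by the local mirror symmetry of the ring, and judged start and end almost equal in energy, with a single barrier set by the loss of donation from N2 into the carbonyl. It reasoned that a five-membered cyclic amine is a good donor, its nitrogen held almost planar and its substituents tied back, which left little crowding to relieve on twisting and kept the barrier relatively high for a tertiary amide. The fused cyclopropane was judged to have little net effect. The pyrazole was taken to withdraw electrons inductively, while its overlap with the carbonyl competed in the starting geometry and became fully available once the lone pair of N2 was turned away, stabilising the saddle. The forecaster saw little bulk at C3 and the neighbouring ring nitrogen, and let the pyrazole stay in the carbonyl plane at the saddle. It placed the barrier a little below that of a simple aliphatic amide in the gas phase. At the saddle it had N2 pyramidalise and the axis stretch as the partial double bond was lost.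

Values are gas-phase electronic energy, counted from the starting minimum, unless noted. The computation returns a saddle point 15.7 kcal/mol above the start in electronic energy, and it assigns 16.2 kcal/mol as the free energy of activation at 298 K (low modes after Grimme). The path began from one initial conformer. On the barrier in electronic energy the forecaster named 14.5 kcal/mol, which is 1.2 kcal/mol too low. The end lies at 0.4 kcal/mol in electronic energy against the start, which counts as level; in free energy at 298 K the end lies at 0.3 kcal/mol against the start. The potential was fitted to ωB97M-V in def2-TZVPD. C4 and C7 trade places: C4 is on the side of O5 in the first minimum, C7 in the second minimum. At the transition state C4 and C7 straddle the carbonyl plane and lean toward O5. The torsion O5-C1-N2-C4 moves from about 0° in the first minimum to 64° at the saddle and to about 170° in the second minimum. The torsion angle O5-C1-N2-C7 passes from about -170° in the first minimum to -64° at the saddle and to about 0° in the second minimum. C1-N2 is 1.36 Å in the first minimum, 1.43 Å at the saddle point and 1.36 Å in the second minimum. For the axis at the transition state the forecast stood at 1.44 Å, 0.01 Å too long. In the first minimum the sum of the three bond angles at N2 is 359°, at the saddle point about 340°, in the second minimum 359°. C1-O5 is 1.22 Å in the first minimum, 1.20 Å at the saddle point and 1.22 Å in the second minimum. In the first minimum C1-C6 is 1.50 Å, at the transition state 1.48 Å, in the second minimum 1.50 Å. The group joined through C6-C1 turns as well. The tilt about C6-C1, counted from flat, goes from about 65° in the first minimum to about 0° at the saddle point and to about 65° in the second minimum. Just one of the two ways over the top was calculated.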